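`COC(=O)C[N:7]=[N+:9]=[N-:6].C[C:5]([N+](=O)[O-])=[CH2:8]`

Student: If the methyl group on C5 of this alkene is swapped for a nitro group, what happens to its addition to the azide?

Tutor: Let us start with the drawings. The nitro member is `COC(=O)C[N:7]=[N+:9]=[N-:6].C[C:5]([N+](=O)[O-])=[CH2:8]>>COC(=O)C[N:7]1[N:9]=[N:6][C@@:5](C)([N+](=O)[O-])[CH2:8]1`, and the methyl member is `COC(=O)C[N:7]=[N+:9]=[N-:6].C[C:5](C)=[CH2:8]>>COC(=O)C[N:7]1[N:9]=[N:6][C:5](C)(C)[CH2:8]1`. Both use the same azide, `COC(=O)C[N:7]=[N+:9]=[N-:6]`, and its two end nitrogens are the atoms that react. Two bonds form: N7 joins C8, and N6 joins C5. In both alkenes C8 is a bare methylene end. C5 carries one methyl group in both, and its other group is the one that was changed: a nitro group in `C[C:5]([N+](=O)[O-])=[CH2:8]`, a second methyl group in `C[C:5](C)=[CH2:8]`. The change therefore sits directly on an atom that gains a bond, and next to C8, the atom that gains the other one.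

That leaves three open questions. What happens to the barrier? What happens to each new bond at the transition state? And where does each reaction finish?

Take the barrier now. For the energies, energies are given in electronic energy at ωB97M-V/def2-TZVP//B3LYP-D3(BJ)/def2-SVP in the gas phase and a barrier is counted from the separated molecules, unless something else is named. Going from the methyl member to the nitro member lowers the barrier in electronic energy above the separated molecules at ωB97M-V/def2-TZVP//B3LYP-D3(BJ)/def2-SVP in the gas phase by 6.2 kcal/mol, from 20.9 kcal/mol to 14.7 kcal/mol.

Next we look at each transition state, one bond at a time. A word on terms: by bond order is meant the Wiberg bond order in the IAO basis, at B3LYP-D3(BJ)/def2-SVP.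

The changed group stands on C5. The bond to ask about now is N6-C5. How long is it at the two transition states? N6-C5 at the transition state of the methyl member, 2.18 Å, is shorter than that bond at the transition state of the nitro member, 2.26 Å. And how much of its change in bond order has it made? The share of its change in bond order that N6-C5 has made at the transition state of the methyl member, 34%, and that at the transition state of the nitro member, 29%, are about the same.

Then comes the bond at the methylene end, where no group was changed. How long is N7-C8? N7-C8 at the transition state of the methyl member, 2.17 Å, is longer than that bond at the transition state of the nitro member, 2.03 Å. How far has it come? The share of its change in bond order that N7-C8 has made at the transition state of the methyl member, 33%, is smaller than that at the transition state of the nitro member, 42%.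

Now set the two distances side by side within each member. N7-C8 at the transition state of the methyl member, 2.17 Å, and N6-C5, 2.18 Å, are about the same. Turning to the other member, N7-C8 at the transition state of the nitro member, 2.03 Å, is shorter than N6-C5, 2.26 Å. Where do these saddle points stand on the path as a whole? The transition state is early in both members.

Last comes the end of the step. Both products hold a ring of five atoms, N7, N9, N6, C5 and C8, and C8-C5 and N7-N9 each drop to a single bond; the nitro product is drawn `COC(=O)CN1C[C@](C)([N+](=O)[O-])N=N1`. Between the two members, the reaction energy in electronic energy between the separate, relaxed molecules of the two sides at ωB97M-V/def2-TZVP//B3LYP-D3(BJ)/def2-SVP in the gas phase for the methyl member, -33.5 kcal/mol, is lower than that for the nitro member, -32.4 kcal/mol.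

Does the barrier go along with the N7-C8 distance at the transition state?

In this pair the lower barrier in electronic energy above the separated molecules at ωB97M-V/def2-TZVP//B3LYP-D3(BJ)/def2-SVP in the gas phase goes with the shorter N7-C8 distance at the transition state.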